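Let us put the step on the board: `c1coc(/[CH:5]=[CH:10]/[CH:4]=[CH:2]\[CH:11]=[CH:8]/[CH:3]=[CH2:6])c1>>c1coc([C@@H:5]2[CH2:6]\[CH:3]=[CH:8]/[CH:11]=[CH:2]\[CH:4]=[CH:10]/2)c1`. C6-C5 forms, joining the methylene end of the chain, C6, to C5, which carries the furan ring. C6-C3, C8-C11, C2-C4 and C10-C5 each drops to a single bond. C3-C8, C11-C2 and C4-C10 each rises to a double bond. The product carries an eight-membered ring with the furan ring as its substituent.

The step drawn here, read from left to right, is an 8 pi electrocyclic ring closure of an octatetraene. The barrier is counted from the lowest conformer of the tetraene; the reactant end of the computed path is a coiled form of the chain that lies above that conformer, so a height counted from that end is smaller and is not the barrier of the reaction.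

How high is the climb to the saddle point? When we say the barrier, which number do we mean? What becomes of that height as we go from one kind of energy to the next, as we change the level on the same geometries, and as we place the molecule in a continuum medium?

To fix our terms before any number: what follows is electronic energy at ωB97M-V/def2-TZVP on geometries from B3LYP-D3(BJ)/def2-SVP in the gas phase, with each barrier counted from the reactant at its lowest located minimum, wherever nothing else is named. The calculation gives a barrier that comes to 16.9 kcal/mol above the reactant at its lowest located minimum, in electronic energy at ωB97M-V/def2-TZVP//B3LYP-D3(BJ)/def2-SVP in the gas phase. Zero-point energy comes in next, and with it we have a barrier that comes to 17.5 kcal/mol above the reactant at its lowest located minimum, in electronic energy with zero-point energy at ωB97M-V/def2-TZVP//B3LYP-D3(BJ)/def2-SVP in the gas phase. Enthalpy is the next kind, and there we find a barrier that comes to 16.5 kcal/mol above the reactant at its lowest located minimum, in enthalpy at ωB97M-V/def2-TZVP//B3LYP-D3(BJ)/def2-SVP in the gas phase. For free energy we write down a barrier that comes to 19.5 kcal/mol above the reactant at its lowest located minimum, in free energy (harmonic, 1 atm) at ωB97M-V/def2-TZVP//B3LYP-D3(BJ)/def2-SVP in the gas phase.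

The treatment of low modes after Grimme gives each vibration an entropy between that of a harmonic oscillator and that of a free rotor, nearer the rotor the softer the vibration, while zero-point energy and enthalpy stay harmonic. In that treatment we arrive at a barrier that comes to 18.9 kcal/mol above the reactant at its lowest located minimum, in free energy (low modes after Grimme, 1 atm) at ωB97M-V/def2-TZVP//B3LYP-D3(BJ)/def2-SVP in the gas phase. Then comes the standard state. With harmonic modes we have a barrier that comes to 19.5 kcal/mol above the reactant at its lowest located minimum, in free energy (harmonic, 1 M) at ωB97M-V/def2-TZVP//B3LYP-D3(BJ)/def2-SVP in the gas phase. With the low modes after Grimme we have a barrier that comes to 18.9 kcal/mol above the reactant at its lowest located minimum, in free energy (low modes after Grimme, 1 M) at ωB97M-V/def2-TZVP//B3LYP-D3(BJ)/def2-SVP in the gas phase.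

Now we keep the geometries and change the level: one set of structures, the saddle point and the minima on both sides as optimised at B3LYP-D3(BJ)/def2-SVP, gives a barrier in electronic energy above the reactant at its lowest located minimum in the gas phase of 13.9 kcal/mol at B3LYP-D3(BJ)/def2-SVP, 15.0 kcal/mol at M06-2X/6-31G(d), 15.6 kcal/mol at ωB97X-D/6-311+G(d,p) and 16.9 kcal/mol at ωB97M-V/def2-TZVP. Two of these levels can be set against the one that made the geometries. With B3LYP-D3(BJ)/def2-SVP as the reference, M06-2X/6-31G(d)//B3LYP-D3(BJ)/def2-SVP gives a barrier, counted from the reactant at its lowest located minimum, that is 1.1 kcal/mol higher, in electronic energy in the gas phase. With B3LYP-D3(BJ)/def2-SVP as the reference, ωB97X-D/6-311+G(d,p)//B3LYP-D3(BJ)/def2-SVP gives a barrier, counted from the reactant at its lowest located minimum, that is 1.7 kcal/mol higher, in electronic energy in the gas phase.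

What does a continuum medium do to the barrier? At B3LYP-D3(BJ)/def2-SVP, in electronic energy, a conductor-like polarizable continuum model of acetonitrile in place of the gas phase raises the barrier, counted from the reactant at its lowest located minimum, by 1.2 kcal/mol. We stay with that medium and change the model: at B3LYP-D3(BJ)/def2-SVP, in electronic energy, the SMD (solvation model based on density) continuum model of acetonitrile in place of the gas phase raises the barrier, counted from the reactant at its lowest located minimum, by 1.1 kcal/mol. Now the second medium, in the same two models. At B3LYP-D3(BJ)/def2-SVP, in electronic energy, a conductor-like polarizable continuum model of toluene in place of the gas phase moves the barrier, counted from the reactant at its lowest located minimum, by 0.7 kcal/mol: the two values count as about the same. At B3LYP-D3(BJ)/def2-SVP, in electronic energy, the SMD (solvation model based on density) continuum model of toluene in place of the gas phase moves the barrier, counted from the reactant at its lowest located minimum, by 0.5 kcal/mol: the two values count as about the same.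

Where does the step lead? The step has a reaction energy of -9.3 kcal/mol between the minima at the two ends of the path, in electronic energy at B3LYP-D3(BJ)/def2-SVP in the gas phase. The ring closure shows a reaction energy of -14.5 kcal/mol between the minima at the two ends of the path, in electronic energy at ωB97M-V/def2-TZVP//B3LYP-D3(BJ)/def2-SVP in the gas phase.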